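`c1ccc([C:4]#[N+:1][S-:7])cc1.c1cncc(C[C:9]#[CH:3])c1`

Let me begin with the bonds. C4-C3 has to form, and S7-C9 has to form. C4-N1 is drawn triple on the left and stands in a ring on the right. C3-C9 is the same case. Here is the step as drawn: `c1ccc([C:4]#[N+:1][S-:7])cc1.c1cncc(C[C:9]#[CH:3])c1>>c1ccc(-[c:4]2[n:1][s:7][c:9](Cc3cccnc3)[cH:3]2)cc1`. As drawn, from left to right, this step is a 1,3-dipolar cycloaddition of a nitrile sulfide to an alkyne.

I read the partners atom by atom. In the left one, C4 is joined to N1, and N1 to S7. That makes a chain of three atoms, and the phenyl ring sits on C4. In the right one, C9 and C3 are the two alkyne carbons. C3 carries the hydrogen. C9 carries the methylene group that leads to the pyridine ring. The ends of the chain, C4 and S7, have to bond to C3 and C9. I pair them by label: C4 goes to C3, S7 goes to C9. The phenyl ring stays on C4, and the methylene group stays on C9. The drawn product is `c1ccc(-c2cc(Cc3cccnc3)sn2)cc1`. It holds a five-membered ring with one sulfur and one nitrogen.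

That is all the drawing gives me. Three things are still open: the place of the transition state on the path, the height of the barrier, and the progress of the forming bonds at that point. I fix my terms now. Unless something else is named, an energy here is an electronic energy at B3LYP-D3(BJ)/def2-SVP in the gas phase and a barrier is counted from the complex of the two partners. By bond order is meant the Wiberg bond order in the IAO basis, by charge the IAO charge.

The path runs in one stage. Where does the transition state lie? The transition state lies at 22% of the stretch of the path in which the bonds change. I look at C4-C3 and S7-C9 at that point. The point at 22% of the stretch of the path in which the bonds change has an electronic energy at B3LYP-D3(BJ)/def2-SVP in the gas phase of 19.4 kcal/mol above the complex of the two partners, with 2.27 Å for C4-C3 (bond order 0.24), 2.80 Å for S7-C9 (0.20).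

How high is the barrier? The climb comes out as a barrier of 19.4 kcal/mol at B3LYP-D3(BJ)/def2-SVP in the gas phase, in electronic energy, above the complex of the two partners. Beside it stands a barrier of 21.7 kcal/mol at ωB97M-V/def2-TZVP//B3LYP-D3(BJ)/def2-SVP in the gas phase, in electronic energy, above the complex of the two partners.

How far have the two forming bonds come at the transition state? At the transition state the two forming bonds stand, on average, at 19% of their change in bond order; under 40% counts as early and over 60% as late, so it is early; the per cent of the stretch measures something else, the place on the way.

Next I turn to C4-C3 and S7-C9 at the close of the stretch. The point at 100% of the stretch of the path in which the bonds change has an electronic energy at B3LYP-D3(BJ)/def2-SVP in the gas phase of 52.2 kcal/mol below the complex of the two partners, with 1.47 Å for C4-C3 (bond order 1.18), 1.86 Å for S7-C9 (1.09). The point at 100% of that stretch is not the path's end: its energy stands 16.1 kcal/mol above the minimum at the product end of the path. The calculation gives a -68.3 kcal/mol reaction energy at B3LYP-D3(BJ)/def2-SVP in the gas phase, in electronic energy, between the minima at the two ends of the path.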